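In `C=C(OC)/[CH:4]=[CH:7]\[CH:5]=[CH:6]/[CH3:8]>>C=C(OC)[CH2:4]/[CH:7]=[CH:5]\[CH:6]=[CH2:8]` the bond H8-C8 breaks and the bond H8-C4 forms. C8-C6 rises to a double bond, C5-C7 rises to a double bond, C6-C5 drops to a single bond and C7-C4 drops to a single bond.

The step drawn here, read from left to right, is a [1,5]-sigmatropic hydrogen shift.

What has to be known before anyone quotes a barrier for this shift? How high does the saddle point stand, in which kind of energy, and above which minimum? A height that lacks those answers is a bare number. The convention comes first: barriers are counted from the reactant at its lowest located minimum; unless something else is named they are given in electronic energy, in the gas phase, at ωB97M-V/def2-TZVP//B3LYP-D3(BJ)/def2-SVP. On that footing the calculation finds a 39.9 kcal/mol barrier in electronic energy above the reactant at its lowest located minimum at ωB97M-V/def2-TZVP//B3LYP-D3(BJ)/def2-SVP in the gas phase.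

Does that height survive once the molecule is allowed its vibrations? Zero-point energy is the vibrational energy that a molecule keeps even in its lowest vibrational level. The same saddle point now carries a 36.9 kcal/mol barrier in electronic energy with zero-point energy above the reactant at its lowest located minimum at ωB97M-V/def2-TZVP//B3LYP-D3(BJ)/def2-SVP in the gas phase. Going from electronic energy to electronic energy with zero-point energy at B3LYP-D3(BJ)/def2-SVP in the gas phase lowers the barrier, counted from the reactant at its lowest located minimum, by 3.0 kcal/mol.

Next in line is enthalpy, and the sceptic wants its figure too. The step then carries a 36.0 kcal/mol barrier in enthalpy above the reactant at its lowest located minimum at ωB97M-V/def2-TZVP//B3LYP-D3(BJ)/def2-SVP in the gas phase. Going from electronic energy to enthalpy at B3LYP-D3(BJ)/def2-SVP in the gas phase lowers the barrier, counted from the reactant at its lowest located minimum, by 3.8 kcal/mol.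

Free energy is the next kind to ask about: what remains of the height there? The computed value is a 38.1 kcal/mol barrier in free energy (harmonic, 1 atm) above the reactant at its lowest located minimum at ωB97M-V/def2-TZVP//B3LYP-D3(BJ)/def2-SVP in the gas phase. That still leaves a question open: how are the low modes handled? Treating them after Grimme is the next thing to check. That treatment brings a 37.9 kcal/mol barrier in free energy (low modes after Grimme, 1 atm) above the reactant at its lowest located minimum at ωB97M-V/def2-TZVP//B3LYP-D3(BJ)/def2-SVP in the gas phase. Going from electronic energy to free energy (low modes after Grimme, 1 atm) at B3LYP-D3(BJ)/def2-SVP in the gas phase lowers the barrier, counted from the reactant at its lowest located minimum, by 2.0 kcal/mol.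

Does the standard state shift anything? Under the other standard state the calculation reports a 38.1 kcal/mol barrier in free energy (harmonic, 1 M) above the reactant at its lowest located minimum at ωB97M-V/def2-TZVP//B3LYP-D3(BJ)/def2-SVP in the gas phase. The low-mode variant comes to a 37.9 kcal/mol barrier in free energy (low modes after Grimme, 1 M) above the reactant at its lowest located minimum at ωB97M-V/def2-TZVP//B3LYP-D3(BJ)/def2-SVP in the gas phase.

One question remains: where does the count start? The minimum at the reactant end of the path is a starting point of its own. From there the barrier appears as a 37.0 kcal/mol barrier in electronic energy above the minimum at the reactant end of the path at ωB97M-V/def2-TZVP//B3LYP-D3(BJ)/def2-SVP in the gas phase.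

Where does the path lead in energy? The path closes on a reaction energy of 2.2 kcal/mol in electronic energy between the minima at the two ends of the path at B3LYP-D3(BJ)/def2-SVP in the gas phase. Beside it stands a reaction energy of 0.5 kcal/mol in electronic energy between the minima at the two ends of the path at ωB97M-V/def2-TZVP//B3LYP-D3(BJ)/def2-SVP in the gas phase.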